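The bonds that form and break in this step belong to one copper complex, drawn here: `[Cu:4]<-1(<-[C:5]2N(C=CN2c2c(cc(cc2C)C)C)c2c(cc(cc2C)C)C)(<-[CH:2](COc2c(cccc2)C(=O)c2cnccc2)=[CH2:1]1)[B:3]1OCCO1>>[Cu:4](<-[C:5]1N(C=CN1c1c(cc(C)cc1C)C)c1c(cc(cc1C)C)C)[C@H:2]([CH2:1][B:3]1OCCO1)COc1c(cccc1)C(c1cccnc1)=O`. As the drawing has it, C1-B3 forms, and Cu4-B3 and Cu4-C1 break. The drawing shows an insertion of an alkene into a copper-boron bond that leaves copper on the inner carbon. An arrow marks a ligand atom that lends electrons to the metal, and arrows from neighbouring carbons stand for one side-on hold. On that reading, C1 and C2 make up the alkene held by Cu4, with a terminal methylene at C1 and a substituted carbon at C2. The ligands on Cu4 at the start include a dimesityl imidazolylidene carbene and a boryl group. C5 is the carbene carbon, and B3 lies in a ring bridged by an ethylene glycol unit. C2 bears a methylene ether to a benzene ring, and the ortho position of that ring carries a ketone whose other side is a pyridine ring. Across the step, Cu4 stays on C2, which ends as a stereocentre bearing the new methylene boronate arm. Behind the energies and geometries stands the neural network potential OrbMol v2; OrbMol v2 aims to copy ωB97M-V/def2-TZVPD, and a small network taught at this level on similar steps corrected geometries and energies alike. The drawing leaves several matters open. Could the boron go to the other alkene carbon? The direction of addition was fixed by the drawing and not chosen by the calculation, and the direction that puts Cu4 on C1 is not covered here. Do the ketone and the pyridine ring take part? No other reactive group of the molecule was examined. Which spin state applies? All three points were calculated as singlets. Does the account reach beyond this step? Just this one step of the cycle was calculated. How far has the copper-boron bond travelled at the transition state? Cu4-B3 is 2.04 Å at the start and 2.05 Å in the transition structure. What happens to the copper hold on the alkene? Cu4-C1 is 1.99 Å at the start, 1.99 Å in the transition structure and 2.96 Å at the end. Cu4-C2 passes from 2.08 Å through 1.99 Å in the transition state to 1.96 Å. How much of the alkene survives at the transition state? C2-C1 comes to 1.49 Å in the transition state, against 1.39 Å at the start and 1.55 Å at the end. What does the carbene do along the way? Cu4-C5 runs from 1.95 Å at the start to 1.89 Å in the transition state and to 1.93 Å at the end. What becomes of the new bond? C1-B3 is 1.56 Å at the end. The saddle-point length of C1-B3 is left out, as the method fixes it less well. What does the step cost in energy? Counting starts at the first minimum, in gas-phase electronic energy. The climb to the saddle point takes a 9.9 kcal/mol barrier. The barrier belongs to a single initial conformer. The second minimum sits 29.7 kcal/mol below the first. The end of the step faces a return barrier of 39.6 kcal/mol.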